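Which carbon of the triple bond in `[CH:7]#[C:6]OCC` ends up bonded to the oxygen of `CC[C:8]#[N+:3][O-:9]`?

Start with the reacting atoms. In the three-atom chain of the oxygen-bearing molecule, C8 carries the ethyl group, N3 stands in the middle and O9 stands at the other end. In the partner, C6 carries the ethoxy group and C7 carries the hydrogen. Both ends of the chain must find a carbon of the triple bond, and there are two ways to pair them.

One pairing is `CC[C:8]#[N+:3][O-:9].CCO[C:6]#[CH:7]>>CCO[c:6]1[c:8](CC)[n:3][o:9][cH:7]1`. On this substituted carbon at carbon path, C8-C6 and O9-C7 form, and the ethoxy-bearing carbon ends up bonded to C8 in `CCOc1conc1CC`. The other pairing is `CC[C:8]#[N+:3][O-:9].CCO[C:6]#[CH:7]>>CCO[c:6]1[o:9][n:3][c:8](CC)[cH:7]1`. On this substituted carbon at oxygen path, C8-C7 and O9-C6 form, and the ethoxy-bearing carbon ends up bonded to O9 in `CCOc1cc(CC)no1`. Each path makes one new carbon-carbon bond and one new carbon-oxygen bond. Each product holds a five-membered ring of three carbons, one nitrogen and one oxygen. The two differ only in which carbon of the triple bond takes which partner. What is open, then, is how far each pairing has come at its saddle point, what barrier each path shows, and what each product comes to.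

Take the saddle points. On both paths the reacting atoms form a ring of five atoms there. By bond order is meant the Wiberg bond order in the IAO basis, at B3LYP-D3(BJ)/def2-SVP.

How do the new bonds stand on the substituted carbon at carbon path? The optimised structure has 2.18 Å for C8-C6 and 2.39 Å for O9-C7 at the transition state of the substituted carbon at carbon path. In terms of bond order, C8-C6 has made 22% of its change in bond order, and O9-C7 has made 18% of its change in bond order.

And with the atoms paired the other way, on the substituted carbon at oxygen path? Here the optimised structure shows 2.15 Å for C8-C7 and 2.72 Å for O9-C6 at the transition state of the substituted carbon at oxygen path. Again in terms of bond order, C8-C7 has made 22% of its change in bond order, and O9-C6 has made 11% of its change in bond order.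

Where do these two saddle points stand along their paths? In the calculation, the transition state is early in both paths.

Energy comes next. The setting, unless another is named: electronic energy, ωB97M-V/def2-TZVP//B3LYP-D3(BJ)/def2-SVP, the gas phase, with a barrier measured from the separated molecules.

How high is the barrier on each path? From the substituted carbon at carbon path to the substituted carbon at oxygen path the barrier in electronic energy above the separated molecules at ωB97M-V/def2-TZVP//B3LYP-D3(BJ)/def2-SVP in the gas phase goes down by 1.9 kcal/mol, from 15.0 kcal/mol to 13.1 kcal/mol. The substituted carbon at oxygen path is favoured over the substituted carbon at carbon path, of the paths computed.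

What do the two ring products come to, once each has formed from the same pair of molecules? The reaction energy in electronic energy between the separate, relaxed molecules of the two sides at ωB97M-V/def2-TZVP//B3LYP-D3(BJ)/def2-SVP in the gas phase on the substituted carbon at oxygen path, -93.9 kcal/mol, is lower than that on the substituted carbon at carbon path, -86.0 kcal/mol.

The barriers have one comparison left, and here the barrier in electronic energy above the separated molecules at B3LYP-D3(BJ)/def2-SVP in the gas phase on the substituted carbon at oxygen path, 7.6 kcal/mol, is lower than that on the substituted carbon at carbon path, 10.4 kcal/mol.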